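What sits at the reacting atoms? The reaction as drawn is `CC[C@@:7]1(C2CC2)[CH2:1][C:3](=O)[O:6]1>>CC[C:7](C1CC1)=[CH2:1].O=[C:3]=[O:6]`. C7 is a stereocentre, with an ethyl group, a cyclopropyl group, O6 and C1 as its four partners. C1 is a methylene carbon with two hydrogens. C3 is a carbonyl carbon, bonded to C1, to O6 and to an oxygen outside the ring.

The step drawn here, read from left to right, is a loss of carbon dioxide from a beta-lactone ([2+2] cycloreversion to an alkene).

What is the molecule on the left? It is the beta-lactone, a single molecule with a four-membered ring. Its ring runs from C7 through C1 to C3, then through O6 and back to C7.

What stands on the right? There are two separate molecules. One is an alkene, whose double bond joins C1, now its methylene end, to C7. The other is carbon dioxide, with C3 in the middle between O6 and the former carbonyl oxygen.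

Which bonds are gone, and which are new? Two bonds break: C1-C3 and C7-O6. No atom pair is bonded on the right that was apart on the left. C1-C7 rises to a double bond, and O6-C3 rises to a double bond. The stereocentre at C7 is gone on the product side.

The comparison is of electronic energies in the gas phase; both levels are run on one set of geometries, from B3LYP-D3(BJ)/def2-SVP; reaction energies are differences between the separate, relaxed molecules of the two sides. This step's reaction energy is -9.0 kcal/mol at B3LYP/def2-SVP and -4.7 kcal/mol at B3LYP-D3(BJ)/def2-SVP: a shift of +4.3 kcal/mol. Among the 172 steps counted for this class, shifts run from +3.4 kcal/mol to +4.8 kcal/mol in eight cases of ten, with a median of +4.2 kcal/mol; among those counted, this step lies inside that span. For a further step in this class, its reaction energy at B3LYP/def2-SVP plus 4.2 kcal/mol stands for the one at B3LYP-D3(BJ)/def2-SVP, allowing 0.8 kcal/mol, as far as that span reaches from the median; what the margin covers is the shift's spread among the counted steps, not the error of either level. Worked on this step, -9.0 kcal/mol plus 4.2 kcal/mol makes -4.8 kcal/mol; at B3LYP-D3(BJ)/def2-SVP the calculation gives -4.7 kcal/mol, a gap of 0.1 kcal/mol, inside the margin.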